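The bonds to track in `COC[C:2]1=[N:3][C@H:4](C)[CH2:7]1>>COC[C:2](/[N:3]=[CH:4]/C)=[CH2:7]` are C7-C4, C7-C2, N3-C4 and C2-N3. C7-C4 breaks. C7-C2 rises to a double bond, N3-C4 rises to a double bond, and C2-N3 drops to a single bond. No new pair of atoms is joined in this step. The starting material carries a four-membered ring, and the product is an open chain. The methoxymethyl group stands on C2 and the methyl group on C4, while C7 is the ring's methylene carbon. In the product the chain runs from the methylene end at C7 through C2 and N3 to C4, which keeps its methyl group.

As drawn, from left to right, this step is a four-electron ring opening of a 1-azetine.

As someone planning to make or use this ring, I want one number: how hard is it to pop open? That sounds like a single figure, yet one saddle point can be quoted as several figures, all correct. So what is being counted, and from where? How much of the figure hangs on the method chosen? What happens when a solvent is put around the molecule? And where does the step end up relative to its start?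

First the convention: barriers are counted from the reactant at its lowest located minimum; unless something else is named they are given in electronic energy, in the gas phase, at ωB97M-V/def2-TZVP//B3LYP-D3(BJ)/def2-SVP. The ring opening of this compound faces a barrier in electronic energy above the reactant at its lowest located minimum at ωB97M-V/def2-TZVP//B3LYP-D3(BJ)/def2-SVP in the gas phase that comes to 34.5 kcal/mol.

Now the method. I keep the structures and change only the way the energy is worked out on them. Side by side, on the geometries optimised at B3LYP-D3(BJ)/def2-SVP, the saddle point's and those of the minima on both sides, the barrier in electronic energy above the reactant at its lowest located minimum in the gas phase comes to 31.6 kcal/mol at B3LYP-D3(BJ)/def2-SVP, 30.2 kcal/mol at B3LYP-D3(BJ)/def2-TZVP, 34.4 kcal/mol at M06-2X/6-311+G(d,p), 35.5 kcal/mol at ωB97X-D/def2-TZVP and 34.5 kcal/mol at ωB97M-V/def2-TZVP.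

Three moves away from the level that produced the geometries are worth writing in the notebook. For one of them, going from B3LYP-D3(BJ)/def2-SVP to B3LYP-D3(BJ)/def2-TZVP//B3LYP-D3(BJ)/def2-SVP, in electronic energy in the gas phase, lowers the barrier, counted from the reactant at its lowest located minimum, by 1.4 kcal/mol. For another, going from B3LYP-D3(BJ)/def2-SVP to M06-2X/6-311+G(d,p)//B3LYP-D3(BJ)/def2-SVP, in electronic energy in the gas phase, raises the barrier, counted from the reactant at its lowest located minimum, by 2.8 kcal/mol. For the third, going from B3LYP-D3(BJ)/def2-SVP to ωB97X-D/def2-TZVP//B3LYP-D3(BJ)/def2-SVP, in electronic energy in the gas phase, raises the barrier, counted from the reactant at its lowest located minimum, by 3.9 kcal/mol.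

Last come the solvents, two of them, each treated with two continuum models. For the first solvent, going from the gas phase to a conductor-like polarizable continuum model of acetonitrile at B3LYP-D3(BJ)/def2-SVP, in electronic energy, moves the barrier, counted from the reactant at its lowest located minimum, by 0.2 kcal/mol, which counts as about the same, and with its second model, going from the gas phase to the SMD (solvation model based on density) continuum model of acetonitrile at B3LYP-D3(BJ)/def2-SVP, in electronic energy, moves the barrier, counted from the reactant at its lowest located minimum, by 0.8 kcal/mol, which counts as about the same. For the other solvent, going from the gas phase to a conductor-like polarizable continuum model of toluene at B3LYP-D3(BJ)/def2-SVP, in electronic energy, moves the barrier, counted from the reactant at its lowest located minimum, by 0.1 kcal/mol, which counts as about the same, and with its second model, going from the gas phase to the SMD (solvation model based on density) continuum model of toluene at B3LYP-D3(BJ)/def2-SVP, in electronic energy, moves the barrier, counted from the reactant at its lowest located minimum, by 0.6 kcal/mol, which counts as about the same.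

That leaves the end of the path. The opening has a -7.2 kcal/mol reaction energy in electronic energy between the minima at the two ends of the path at B3LYP-D3(BJ)/def2-SVP in the gas phase. The step has a -2.9 kcal/mol reaction energy in electronic energy between the minima at the two ends of the path at ωB97M-V/def2-TZVP//B3LYP-D3(BJ)/def2-SVP in the gas phase.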